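`N#CC[N:1]=[N+:7]=[N-:8].C[C:2](C)=[CH2:4]>>C[C:2]1(C)[N:8]=[N:7][N:1](CC#N)[CH2:4]1`

`N#CC[N:1]=[N+:7]=[N-:8].CS(=O)(=O)[C:2](C)=[CH2:4]>>CS(=O)(=O)[C@:2]1(C)[N:8]=[N:7][N:1](CC#N)[CH2:4]1`

The two reactions drawn here belong to one class: read from left to right, each is a 1,3-dipolar cycloaddition of an azide to an alkene.

In both the methyl member and the methylsulfonyl member the azide is the same molecule, cyanomethyl azide: a chain of three nitrogens, N1, N7 and N8, with the cyanomethyl group on N1 and N8 terminal. The partner in each is an alkene with a methylene end, C4, doubly bonded to C2, and C2 carries a methyl group in both. The same two bonds form in each reaction: N1-C4 joins the substituted azide nitrogen to the methylene carbon, and N8-C2 joins the terminal nitrogen to the substituted alkene carbon. C4-C2 drops to a single bond, N1-N7 drops to a single bond, and no bond breaks as drawn. The one group that is changed is the other substituent on C2: a methyl group in the methyl member, a methylsulfonyl group bound through sulfur in the methylsulfonyl member. It sits directly on C2, an atom that gains a bond. Each product is a five-membered ring of N1, N7, N8, C2 and C4, with a double bond between N7 and N8 and the cyanomethyl group on N1. In the methyl member's product C2 carries two methyl groups; in the methylsulfonyl member's product it carries a methyl group and the methylsulfonyl group and is a stereocentre, drawn as one configuration.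

Two barriers that lie 1.0 kcal/mol or less apart count as too close to call; for either member a barrier is the height above the separated molecules; each structure is the one optimised at B3LYP-D3(BJ)/def2-SVP, whatever the level of its energy; the numbers compared are electronic energies in the gas phase.

The barriers at B3LYP-D3(BJ)/def2-SVP are 13.2 kcal/mol for the methyl member and 10.1 kcal/mol for the methylsulfonyl member: the methylsulfonyl member has the lower one, by 3.1 kcal/mol.

The methyl member comes to a barrier of 19.4 kcal/mol at ωB97M-V/def2-TZVP, the methylsulfonyl member to one of 17.1 kcal/mol: the methylsulfonyl member has the lower one, by 2.3 kcal/mol.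

The change from B3LYP-D3(BJ)/def2-SVP to ωB97M-V/def2-TZVP moves the methyl member's barrier by +6.2 kcal/mol and the methylsulfonyl member's by +7.0 kcal/mol; the gap between the two, counted as the methylsulfonyl member's barrier less the methyl member's, changes from -3.1 kcal/mol to -2.3 kcal/mol, by 0.8 kcal/mol.

With 490 pairs of 505 reactions of this class counted, by size, the median move is 6.2 kcal/mol for a barrier and 0.4 kcal/mol for a gap, and eight gaps of ten move by 0.8 kcal/mol or less; among the 278 pairs with a called gap at B3LYP-D3(BJ)/def2-SVP the order is the same at ωB97M-V/def2-TZVP for 240, the other way round for none and too close to call for 38; the count holds this pair too.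

Turning to a further pair of the class, what the gap is at B3LYP-D3(BJ)/def2-SVP serves as the estimate at ωB97M-V/def2-TZVP, and 0.8 kcal/mol is what eight of ten keep within; a single barrier is another matter: its median move, 6.2 kcal/mol, is at least twice the gap's, 0.4 kcal/mol; none of these numbers says how accurate either level is.

For this pair the gap's move is 0.8 kcal/mol: within the 0.8 kcal/mol of eight in ten; the pair's order holds: the methylsulfonyl member has the lower barrier at B3LYP-D3(BJ)/def2-SVP and at ωB97M-V/def2-TZVP.

How often such an estimate holds was counted on some computed cases of the class; for further cases it may hold less often.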